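A: Start from the drawn structures. The methyl member is `C[c:9]1[c:6](N)[n:2]o[c:1]1O` and the hydrogen member is `N[c:6]1[n:2]o[c:1](O)[cH:9]1`. In each, C1 carries a hydroxyl group and the ring oxygen, C6 carries an amino group, and N2 is bonded to that same ring oxygen.

B: And the group that varies?

A: It stands on C9, the ring carbon between C1 and C6. C9 itself takes on no new neighbour. It is next to C1, the carbon end of the new bond.

B: Which bond is that?

A: C1-N2 forms across the five-membered ring. With the ring oxygen this closes a ring of three atoms, fused to a ring of four, as in `CC1=C(N)N2OC12O` and `NC1=C[C@]2(O)ON12`.

B: What would one expect from the methyl group?

A: The forecaster pictured the nitrogen lone pair attacking C1. It reasoned that a methyl group on C9 would push electron density toward C1 and leave it a poorer acceptor. The forecaster argued that C1 would have to pyramidalize, and that its hydroxyl group would bend toward the substituent on C9. A methyl group should resist that motion more than a hydrogen. In the forecaster's view the alkyl group on the product's double bond would help only in part at the transition state. The gap between the members was expected to be small.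

B: Then the convention for energies, please.

A: For everything from here on, unless something else is named, an energy here is an electronic energy at ωB97M-V/def2-TZVP on geometries from B3LYP-D3(BJ)/def2-SVP in the gas phase, and a barrier is counted from the minimum at the reactant end of the path.

B: How do the two barriers stand?

A: On the order of the two barriers: the blind forecast that the hydrogen member would have the lower barrier holds: the barrier in electronic energy above the minimum at the reactant end of the path at ωB97M-V/def2-TZVP//B3LYP-D3(BJ)/def2-SVP in the gas phase for the methyl member, 75.2 kcal/mol, is higher than that for the hydrogen member, 73.9 kcal/mol. The calculation gives the difference directly: the barrier in electronic energy above the minimum at the reactant end of the path at ωB97M-V/def2-TZVP//B3LYP-D3(BJ)/def2-SVP in the gas phase of the methyl member lies 1.3 kcal/mol above that of the hydrogen member.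

B: And the size of that gap?

A: On the size: the blind forecast of 1.5 kcal/mol for the gap by which the hydrogen member would lie below the other, both barriers taken in electronic energy above the minimum at the reactant end of the path at ωB97M-V/def2-TZVP//B3LYP-D3(BJ)/def2-SVP in the gas phase, came out 0.2 kcal/mol too large, which counts as a hit.

B: Now the transition states. How far along is C1-N2?

A: A word on terms: by bond order is meant the Wiberg bond order in the IAO basis, at B3LYP-D3(BJ)/def2-SVP. The calculation finds that the two members are about the same in the C1-N2 distance and the share of its change in bond order that C1-N2 has made, all at the transition state. As for the place on the path, the transition state is central in both members.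

B: Where does the step end?

A: At the product end, the calculation finds that the reaction energy in electronic energy between the minima at the two ends of the path at ωB97M-V/def2-TZVP//B3LYP-D3(BJ)/def2-SVP in the gas phase for the hydrogen member, 62.5 kcal/mol, and that for the methyl member, 61.5 kcal/mol, are about the same.

B: What do the barriers look like on the geometry's own level?

A: There the calculation gives a barrier of 77.9 kcal/mol in electronic energy above the minimum at the reactant end of the path at B3LYP-D3(BJ)/def2-SVP in the gas phase for the methyl member. Beside it stands a barrier of 76.9 kcal/mol in electronic energy above the minimum at the reactant end of the path at B3LYP-D3(BJ)/def2-SVP in the gas phase for the hydrogen member.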